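Notes to self on this one, groups as drawn. On one side sits `COC(=O)C[C:5]#[N+:2][S-:7]`. C5 carries a methylene, that methylene carries the methyl ester group, so one carbon separates C5 from the ester carbonyl. C5 is triple-bonded to N2, N2 has a formal plus charge, and S7, joined to N2, has a formal minus charge and ends the chain. N2 and S7 carry no other groups. On the other side sits `[CH:1]#[C:9]c1ccco1`, a furan ring with a carbon-carbon triple bond on the ring carbon next to the ring oxygen. C9 is the triple-bond carbon attached to the furan ring. C1 is the outer one, and it carries one hydrogen.

Now what happens at these atoms. C5-C9 forms, joining the carbon end of the first molecule to the furan-bearing carbon, and S7-C1 forms, joining the sulfur end to the hydrogen-bearing carbon. C5-N2 and C9-C1, both triple as drawn in the reactants, end up as bonds of the new ring.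

What comes out is `COC(=O)C[c:5]1[n:2][s:7][cH:1][c:9]1-c1ccco1`, an isothiazole. Its five-membered ring holds one sulfur, one nitrogen and three carbons. Going round it: S7, N2, C5, C9, C1, and back to S7. The methylene and its ester stay on C5, now the ring carbon next to N2. The furan ring stays on C9, the ring carbon between C5 and C1. C1 keeps its hydrogen and is the ring carbon next to S7. So the two groups end up on neighbouring ring carbons, and the ester and the furan ring keep all their own bonds as drawn.

As drawn, this reaction is a 1,3-dipolar cycloaddition of a nitrile sulfide to an alkyne; a card of that class is counted over 59 such reactions that we have computed ourselves, each with a path that joins its two ends; all of them vary in the group on the nitrile sulfide's carbon and in the group on the triple bond. The level is ωB97M-V/def2-TZVP//B3LYP-D3(BJ)/def2-SVP in the gas phase, the energies are electronic, and a barrier counts from the separated molecules. On the card the middle eight tenths of the barriers run from 5.0 kcal/mol to 13.3 kcal/mol, around a median of 6.8 kcal/mol. How far such an estimate carries, the members show: left out in turn and given the median of the others, they are missed by 3.2 kcal/mol on the mean; for 37% of them the estimate lies within two kcal/mol. This reaction's own estimate, made without it, is 7.2 kcal/mol. Computed for this reaction itself, the barrier is 6.8 kcal/mol. Against the card's middle eight tenths this barrier lies inside the span. The estimate came out 0.4 kcal/mol too high, a miss smaller than the card's mean error of 3.2 kcal/mol. At the saddle point, C5-C9 measures 2.31 Å to 2.45 Å in eight of ten of the card's reactions, 2.40 Å by the card's estimate and 2.42 Å in the calculation; S7-C1 measures 2.55 Å to 2.75 Å in eight of ten of the card's reactions, 2.65 Å by the card's estimate and 2.61 Å in the calculation. By how far its bonds have changed, this is an early transition state.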